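In `O=C1CC[N+:3](=[CH2:8])[N-:1]1.Clc1ccccc1C[C:5]#[CH:7]>>O=C1CC[N:3]2[CH2:8][C:5](Cc3ccccc3Cl)=[CH:7][N:1]12`, the bonds that have to be made are C8-C5 and N1-C7, and the drawing breaks no bond outright. The step drawn here, read from left to right, is a 1,3-dipolar cycloaddition of an azomethine imine to an alkyne. C8-N3 drops to a single bond, and C5-C7 is drawn triple on the left and double on the right. The left-hand molecule is a five-membered ring of N1, N3, two methylene carbons and a carbonyl carbon, with N1 bonded to that carbonyl carbon and to N3. N1 carries the formal negative charge and N3 the formal positive charge. Outside the ring, N3 holds C8, a methylene end joined to it by a double bond. C8, N3 and N1 make up the azomethine imine unit, and its two ends, C8 and N1, are the atoms that take new bonds. The right-hand molecule is a terminal alkyne. C7 bears the hydrogen, and C5 bears a methylene group linked to a benzene ring that has a chlorine atom ortho to that link. Of the two alkyne carbons, the substituted one, C5, takes C8, and the one with the hydrogen, C7, takes N1. New in the product is a second five-membered ring, made of N1, C7, C5, C8 and N3, which shares the nitrogen-nitrogen bond with the original ring. N1 now bears the carbonyl carbon, N3 and C7, C8 is a ring methylene, and neither nitrogen carries a formal charge. The geometries come from B3LYP-D3(BJ)/def2-SVP; the barriers, electronic energies in the gas phase, count from the separated molecules. +5.0 kcal/mol: by so much this step's barrier moves from B3LYP-D3(BJ)/def2-SVP, 4.9 kcal/mol, to B3LYP-D3(BJ)/def2-TZVP, 9.9 kcal/mol. The median move among 392 steps of its class computed alike is +4.2 kcal/mol; the middle eight tenths reach from +3.2 kcal/mol to +5.2 kcal/mol: this step lies inside that span. The barrier at B3LYP-D3(BJ)/def2-TZVP of a next step computed alike is estimated by its barrier at B3LYP-D3(BJ)/def2-SVP with the class's median added, give or take 1.0 kcal/mol: in eight of ten cases or more a counted step stayed within the allowance. Left as they are, this step's two barriers are 5.0 kcal/mol apart; the sum comes to 9.1 kcal/mol with the median, 0.8 kcal/mol away: within the allowance. The 392 steps counted include this step.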